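The bonds to be made and broken are read from the reaction as drawn, `N#CC[C@H:7]1[CH2:8][CH:9]=[N:5]1>>N#CC/[CH:7]=[N:5]\[CH:9]=[CH2:8]`. C8-C7 breaks, C8-C9 rises to a double bond, N5-C7 rises to a double bond, and C9-N5 drops to a single bond. One bond breaks and the other three change in bond order, so every bond of the ring takes part. The reactant `N#CC[C@H:7]1[CH2:8][CH:9]=[N:5]1` is a four-membered ring, an azetine, built from N5, C7, C8 and C9. Its one ring double bond joins C9, which carries a single hydrogen, to N5, which carries none. C8 is the ring methylene, bonded to C7 and C9. C7 is the stereocentre, and it bears one hydrogen and the side chain, a methylene carrying the cyano group. Cutting C8-C7 leaves each of these two carbons one bond short. Counted in electron pairs, two pairs are redistributed: the pair of C8-C7 ends up between C8 and C9, and the extra pair of C9-N5 ends up between N5 and C7. No hydrogen changes its atom, and the cyano group and its methylene stay outside the bonds that change. The product `[CH2:8]=[CH:9]/[N:5]=[CH:7]\CC#N` is an open-chain azadiene. C8 is now a terminal methylene, C9 still carries one hydrogen, and N5 links C9 to C7. Read along the chain, the bonds alternate: C8-C9 is double, C9-N5 is single, N5-C7 is double. C7 is now an imine carbon and no longer a stereocentre, and as drawn the side chain on C7 and the atom C9 on N5 stand on the same side of the N5-C7 double bond. What remains is the height of the saddle point that joins these two structures.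

No structure was relaxed in a solvent: each number there rests on single points at the gas-phase geometries and is set against the gas phase; energies are electronic, at B3LYP-D3(BJ)/def2-SVP, the barrier counted from the minimum at the reactant end of the path; 0.5 kcal/mol or less counts as about the same. The calculation finds a barrier of 38.7 kcal/mol in the gas phase for the opening of the ring. For acetonitrile, the conductor-like model raises the barrier by 0.4 kcal/mol; SMD raises it by 1.2 kcal/mol: the first counts as about the same as in the gas phase. For toluene, the conductor-like model raises the barrier by 0.2 kcal/mol; SMD raises it by 1.0 kcal/mol: the first counts as about the same as in the gas phase. Acetonitrile and toluene leave the barrier about where the other does, 0.2 kcal/mol apart, both in the conductor-like model. Charges are IAO charges. The labelled atoms are the ring atoms N5, C7, C8 and C9 of `N#CC[C@H:7]1[CH2:8][CH:9]=[N:5]1`, and the bonds that change at them are C8-C7, which breaks, C8-C9 and N5-C7, which each rise to a double bond, and C9-N5, which drops to a single bond. The labelled atoms bear about as much charge, whatever its sign, at the transition state as at the reactant end of the path. Take 100 steps computed alike whose labelled atoms bear about as much charge, signs aside, at the transition state: acetonitrile in the conductor-like model lowers the barrier in 51 of them, leaves it about the same in 33 and raises it in 16; this step is among the 33 with about the same barrier; in SMD acetonitrile raises this step's barrier.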